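The bonds made and broken in `C[C@]1(C(F)(F)F)C[C@@H:2]2[CH:7]=[N:4][C@@:6]1(C)[N:3]=[N:1]2>>C[C@]1(C(F)(F)F)C[CH:2]=[CH:7][N:4]=[C:6]1C.[N:1]#[N:3]` are these: C6-N3 and N1-C2 break, and no new bond joins atoms that were apart on the left. As drawn, from left to right, this step is a retro-Diels-Alder loss of dinitrogen from the bicyclic adduct of an azine and an alkene. The left side is a single bicyclic molecule with C2 and C6 as its bridgehead atoms. Three bridges of two atoms each join them: N1 and N3, linked by a double bond; C7 and N4, also linked by a double bond; and a methylene group bonded to a carbon that carries a methyl group and a trifluoromethyl group. C2 bears one hydrogen and the methylene end of that third bridge. C6 bears a methyl group and is bonded to the carbon with the trifluoromethyl group. C7 bears one hydrogen. The right side holds two molecules: dinitrogen, made of N1 and N3, and a six-membered ring of five carbons and N4. N3-N1 rises to a triple bond. C2-C7 rises to a double bond, and C6-N4 rises to a double bond. C7-N4 drops to a single bond. The energies are electronic, in the gas phase; the geometries come from B3LYP-D3(BJ)/def2-SVP and stay the same at both levels; each reaction energy is taken between the separate, relaxed molecules of the two sides. This step's reaction energy reads -40.3 kcal/mol at B3LYP/def2-SVP and -34.5 kcal/mol at B3LYP-D3(BJ)/def2-SVP: the reaction energy shifts by +5.8 kcal/mol. For this class (538 counted steps), the shift has its median at +5.4 kcal/mol; +4.8 kcal/mol to +5.9 kcal/mol holds eight of ten; among those counted, this step lies inside that span. For a further step of this class, the class's rule gives that step's reaction energy at B3LYP-D3(BJ)/def2-SVP as the one at B3LYP/def2-SVP plus 5.4 kcal/mol, usually to within 0.6 kcal/mol, that span's farthest reach from its median; the margin is on the shift between the two levels alone, not on how accurate either level is. Applied to this step, the rule turns -40.3 kcal/mol into -34.9 kcal/mol (plus 5.4 kcal/mol); at B3LYP-D3(BJ)/def2-SVP the calculation gives -34.5 kcal/mol, 0.4 kcal/mol away, inside the margin.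

How often such an estimate holds was counted on some computed cases of the class; for further cases it may hold less often.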